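`N#Cc1cccc([N:5]=[N+:6]=[N-:8])c1.O=[N+]([O-])[C:3]1=[CH:1]CCC1`

The ring to watch holds five atoms, N5, N6, N8, C1 and C3, and it sits in this reaction: `N#Cc1cccc([N:5]=[N+:6]=[N-:8])c1.O=[N+]([O-])[C:3]1=[CH:1]CCC1>>N#Cc1cccc([N:5]2[N:6]=[N:8][C@H:1]3CCC[C@@:3]23[N+](=O)[O-])c1`. The step drawn here, read from left to right, is a 1,3-dipolar cycloaddition of an azide to an alkene.

Reading the left side, the azide is a chain of three nitrogens on a benzene ring. N5 is the nitrogen joined to that ring, N6 is the middle one with the formal plus charge, and N8 is the terminal one with the formal minus charge. A cyano group stands meta to the azide on the benzene ring, and its bonds are drawn the same on both sides of the arrow. The other reactant is a carbon ring of five atoms with one double bond and a nitro group on that double bond. C3 is the alkene carbon that bears the nitro group, and C1 is the alkene carbon that bears a hydrogen.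

Now the right side. Two bonds form: N5-C3 and N8-C1. They tie the azide chain to the alkene carbons, so a new ring of three nitrogens and two carbons closes, fused to the old carbon ring at C1 and C3. C3-C1 drops to a single bond, and N5-N6 drops to a single bond. N6-N8 is drawn double on both sides of the arrow. N5 keeps the benzene ring and C3 keeps the nitro group, so these two groups sit on neighbouring atoms of the new ring.

Now to the calculation. Unless something else is named, an energy here is an electronic energy at B3LYP-D3(BJ)/def2-SVP in the gas phase and a barrier is counted from the complex of the two partners. Bond orders are Wiberg bond orders in the IAO basis.

Where does the transition state lie? The transition state comes at 42% of the stretch of the path in which the bonds change. How far have the two forming bonds come there? The two forming bonds have made 35% of their change in bond order at the transition state, on average: by that measure (under 40% early, over 60% late) it is early; where it lies on the way, in per cent of the stretch, is another measure. The atom pairs to look at are N5 with C3 and N8 with C1. The point at 42% of the stretch of the path in which the bonds change has an electronic energy at B3LYP-D3(BJ)/def2-SVP in the gas phase of 19.1 kcal/mol above the complex of the two partners, with 2.19 Å for N5-C3 (bond order 0.28), 2.03 Å for N8-C1 (0.41).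

How high is the climb? The calculation gives a barrier of 19.1 kcal/mol in electronic energy above the complex of the two partners at B3LYP-D3(BJ)/def2-SVP in the gas phase. Beside it stands a barrier of 23.7 kcal/mol in electronic energy above the complex of the two partners at ωB97M-V/def2-TZVP//B3LYP-D3(BJ)/def2-SVP in the gas phase. The path has a single stage.

Back to N5-C3 and N8-C1, the two bonds of the new ring. The point at 96% of the stretch of the path in which the bonds change has an electronic energy at B3LYP-D3(BJ)/def2-SVP in the gas phase of 11.0 kcal/mol below the complex of the two partners, with 1.61 Å for N5-C3 (bond order 0.87), 1.50 Å for N8-C1 (0.96). The point at 96% of that stretch is not the path's end: its energy stands 9.8 kcal/mol above the minimum at the product end of the path. The step has a reaction energy that comes to -20.8 kcal/mol in electronic energy between the minima at the two ends of the path at B3LYP-D3(BJ)/def2-SVP in the gas phase.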